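Start with what is certain, the drawing: `C/[CH:9]=[CH:4]/[CH:1]=[CH:5]/Cl.c1cncc(C[CH:3]=[O:6])c1>>C[C@@H:9]1[CH:4]=[CH:1][C@H:5](Cl)[C@@H:3](Cc2cccnc2)[O:6]1`. A methyl group sits on C9 and a chlorine on C5, the two ends of the chain of four carbons C9, C4, C1 and C5. C3 is the aldehyde carbon, double-bonded to O6, and it carries a methylene group linked to the pyridine ring. The step drawn here, read from left to right, is a hetero-Diels-Alder reaction of a diene with a heterodienophile.

What has to change? C5-C3 forms and C9-O6 forms, so a ring of six atoms closes in the product. C1-C4 rises to a double bond. C5-C1 drops to a single bond, C4-C9 drops to a single bond, and C3-O6 drops to a single bond.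

Where do the energies come from? The saddle point and the minima on both sides were optimised at B3LYP-D3(BJ)/def2-SVP, and each other level here is a single point on those geometries. At the saddle point the reacting atoms form a ring of six atoms, and the shape is exo. How high is the barrier at the geometry's own level? How much of that number belongs to the level? What follows is electronic energy at B3LYP-D3(BJ)/def2-SVP in the gas phase, with each barrier counted from the separated molecules, wherever nothing else is named.

The step faces a 14.1 kcal/mol barrier at B3LYP-D3(BJ)/def2-SVP in the gas phase, in electronic energy, above the separated molecules. Strip out the dispersion term and the same geometries give a 26.2 kcal/mol barrier at B3LYP/def2-SVP//B3LYP-D3(BJ)/def2-SVP in the gas phase, in electronic energy, above the separated molecules. Put that term back and change the basis set, and the calculation has a 14.1 kcal/mol barrier at B3LYP-D3(BJ)/6-31G(d)//B3LYP-D3(BJ)/def2-SVP in the gas phase, in electronic energy, above the separated molecules. Another level brings a 17.4 kcal/mol barrier at M06-2X/6-31G(d)//B3LYP-D3(BJ)/def2-SVP in the gas phase, in electronic energy, above the separated molecules, and the next brings an 18.6 kcal/mol barrier at M06-2X/6-311+G(d,p)//B3LYP-D3(BJ)/def2-SVP in the gas phase, in electronic energy, above the separated molecules. The last level gives a 22.6 kcal/mol barrier at ωB97X-D/def2-TZVP//B3LYP-D3(BJ)/def2-SVP in the gas phase, in electronic energy, above the separated molecules.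

Is the other end of the path as open to question? Product against reactants, the geometry's own level has a -29.5 kcal/mol reaction energy at B3LYP-D3(BJ)/def2-SVP in the gas phase, in electronic energy, between the separate, relaxed molecules of the two sides. The single points bring a -19.5 kcal/mol reaction energy at B3LYP/def2-SVP//B3LYP-D3(BJ)/def2-SVP in the gas phase, in electronic energy, between the separate, relaxed molecules of the two sides, then a -29.2 kcal/mol reaction energy at B3LYP-D3(BJ)/6-31G(d)//B3LYP-D3(BJ)/def2-SVP in the gas phase, in electronic energy, between the separate, relaxed molecules of the two sides. Next stand a -35.5 kcal/mol reaction energy at M06-2X/6-31G(d)//B3LYP-D3(BJ)/def2-SVP in the gas phase, in electronic energy, between the separate, relaxed molecules of the two sides and a -32.3 kcal/mol reaction energy at M06-2X/6-311+G(d,p)//B3LYP-D3(BJ)/def2-SVP in the gas phase, in electronic energy, between the separate, relaxed molecules of the two sides. The last of them is a -27.5 kcal/mol reaction energy at ωB97X-D/def2-TZVP//B3LYP-D3(BJ)/def2-SVP in the gas phase, in electronic energy, between the separate, relaxed molecules of the two sides.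

How far does each level sit from the barrier at the geometry's own level? The dispersion term comes first: at B3LYP-D3(BJ)/def2-SVP, in electronic energy, the D3(BJ) dispersion term lowers the barrier, counted from the separated molecules, by 12.1 kcal/mol. For the change of basis set, going from B3LYP-D3(BJ)/def2-SVP to B3LYP-D3(BJ)/6-31G(d)//B3LYP-D3(BJ)/def2-SVP, in electronic energy in the gas phase, moves the barrier, counted from the separated molecules, by 0.0 kcal/mol: the two values count as about the same. Next, going from B3LYP-D3(BJ)/def2-SVP to M06-2X/6-31G(d)//B3LYP-D3(BJ)/def2-SVP, in electronic energy in the gas phase, raises the barrier, counted from the separated molecules, by 3.3 kcal/mol. Then going from B3LYP-D3(BJ)/def2-SVP to M06-2X/6-311+G(d,p)//B3LYP-D3(BJ)/def2-SVP, in electronic energy in the gas phase, raises the barrier, counted from the separated molecules, by 4.5 kcal/mol. Finally, going from B3LYP-D3(BJ)/def2-SVP to ωB97X-D/def2-TZVP//B3LYP-D3(BJ)/def2-SVP, in electronic energy in the gas phase, raises the barrier, counted from the separated molecules, by 8.5 kcal/mol.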